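`CC[C:9](=[O:7])/[CH:4]=[C:5](/C)[O:2][C:1](=O)c1cccc(Cl)c1`

One bond has to be made, O7-C1, and one has to be broken, O2-C1, in the reaction `CC[C:9](=[O:7])/[CH:4]=[C:5](/C)[O:2][C:1](=O)c1cccc(Cl)c1>>CC/[C:9]([O:7][C:1](=O)c1cccc(Cl)c1)=[CH:4]/[C:5](C)=[O:2]`. As drawn, from left to right, this step is a 1,5-shift of an acyl group between the two oxygens of an enol ester of a 1,3-dicarbonyl compound. The reacting part of the reactant is an open chain of five atoms, O7, C9, C4, C5 and O2 in that sequence, with the acyl carbon C1 attached to O2. C9 is a ketone carbon: it carries a double bond to O7, an ethyl group and a single bond to C4. C4 bears one hydrogen and is joined to C5 by a double bond. C5 carries a methyl group and a single bond to O2. O2 is the ester oxygen, bonded to C1. C1 carries a double bond to an unlabelled oxygen and a meta-chlorophenyl group, and neither of these bonds stands among those that change. As drawn, C9 and O2 stand on the same side of the C4-C5 double bond, with the methyl group on the other side.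

The new bond O7-C1 joins the ketone oxygen to the acyl carbon, and O2-C1 is lost in the same step. All four bonds of the chain change as well: C9-C4 rises to a double bond, C5-O2 rises to a double bond, O7-C9 drops to a single bond and C4-C5 drops to a single bond. New in the product are an ester oxygen at O7, bonded to C9 and C1, a ketone at C5, which bears the methyl group and a double bond to O2, and a double bond between C9 and C4. As drawn, O7 and C5 stand on the same side of that double bond. With an ethyl group at one end of the chain and a methyl group at the other, reactant and product are two different isomers.

Both barriers count from the reactant at its lowest located minimum, at B3LYP-D3(BJ)/def2-SVP in the gas phase, with geometries and harmonic frequencies of that level; in this class one molecule passes through the saddle point. Zero-point energy is what a molecule's vibrations keep at absolute zero; a barrier takes in its change from starting point to saddle point. This reaction's barrier: 15.0 kcal/mol in electronic energy, 14.4 kcal/mol with zero-point energy; the correction is -0.6 kcal/mol. 213 reactions of the class are counted: their median correction is -0.5 kcal/mol, and four of five run from -0.9 kcal/mol to -0.3 kcal/mol. A margin of 0.4 kcal/mol around the electronic barrier less 0.5 kcal/mol took in at least four in five of these reactions: keep it for a further reaction. For this reaction the median correction gives 14.5 kcal/mol, the computed barrier 14.4 kcal/mol: a gap of 0.1 kcal/mol, inside the margin.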